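Reactant end of the path, where every bond still stands as drawn on the left. The reaction as drawn: `C/[CH:3]=[CH:2]/C(=[OH+])[C:5](C(F)(F)F)=[CH2:1]>>C[C@@H:3]1[CH2:1][C+:5](C(F)(F)F)C(O)=[CH:2]1`.

Reading the left side slowly. One carbon carries the oxygen, and that oxygen holds a hydrogen and the formal positive charge. On one side of this oxygen-bearing carbon sits C2, double-bonded to C3, and C3 bears a methyl group. On the other side sits C5, double-bonded to the methylene end C1, and C5 bears the trifluoromethyl group. The chain therefore runs C1, C5, the oxygen-bearing carbon, C2, C3, with C1 and C3 at its two ends.

Now the right side, which on its own is `C[C@H:3]1[CH:2]=C(O)[C+:5](C(F)(F)F)[CH2:1]1`. The two ends of the chain are joined there. The drawn product has a ring of five carbons. The oxygen is a hydroxyl group, its carbon is double-bonded to C2, and the formal positive charge stands on C5. C3 is a stereocentre on this side, with its methyl group still in place.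

Bond by bond, C1-C3 forms. C1-C5 drops to a single bond. C2-C3 drops to a single bond.

As drawn, from left to right, this step is a Nazarov cyclisation.

Two conventions for these notes. Throughout, energies are given in electronic energy at B3LYP-D3(BJ)/def2-SVP in the gas phase, unless something else is named, and a barrier is counted from the minimum at the reactant end of the path. Also, charges are IAO charges and bond orders are Wiberg bond orders in the IAO basis. Along the path the bonds change in one stage.

The bond to watch is C1-C3, and at 2% of the stretch of the path in which the bonds change the electronic energy at B3LYP-D3(BJ)/def2-SVP in the gas phase is 9.4 kcal/mol above the minimum at the reactant end of the path, with C1-C3 at 2.66 Å (bond order 0.08).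

Where does the transition state lie? The transition state comes at 56% of the stretch of the path in which the bonds change. How long is C1-C3 at that spot? At 56% of the stretch of the path in which the bonds change the electronic energy at B3LYP-D3(BJ)/def2-SVP in the gas phase is 21.1 kcal/mol above the minimum at the reactant end of the path, with C1-C3 at 2.02 Å (bond order 0.48).

How high is the climb to this saddle point? The calculation gives a barrier in electronic energy above the minimum at the reactant end of the path at B3LYP-D3(BJ)/def2-SVP in the gas phase that comes to 21.1 kcal/mol. Right beside it stands a barrier in electronic energy above the minimum at the reactant end of the path at ωB97M-V/def2-TZVP//B3LYP-D3(BJ)/def2-SVP in the gas phase that comes to 20.5 kcal/mol.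

How far has the bond change come at the transition state? Judged by how far the bond change has come at the transition state, 47% (under 40% early, over 60% late), the transition state is central; the per cent of the stretch says where it lies on the way, which is another measure. And where on the stretch does C1-C3 reach the middle of its change? C1-C3 reaches half of its change at 58% of the stretch of the path in which the bonds change.

Look again at C1-C3, where at 99% of the stretch of the path in which the bonds change the electronic energy at B3LYP-D3(BJ)/def2-SVP in the gas phase is 9.6 kcal/mol above the minimum at the reactant end of the path, with C1-C3 at 1.57 Å (bond order 0.94).

The point at 99% of that stretch is not the path's end: its energy stands 4.7 kcal/mol above the minimum at the product end of the path. The step has a 4.9 kcal/mol reaction energy in electronic energy between the minima at the two ends of the path at B3LYP-D3(BJ)/def2-SVP in the gas phase.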